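Which bonds have to be made and broken in `C/[CH:4]=[N+:6](/C)[O-:1].C1COC([C:3]#[N:7])O1>>C[C@H:4]1[N:6](C)[O:1][C:3](C2OCCO2)=[N:7]1`? Two bonds have to be made, C4-N7 and O1-C3, and no bond is broken outright. The step drawn here, read from left to right, is a 1,3-dipolar cycloaddition of a nitrone to a cyano group. What do you see in the nitrone? C4 carries a methyl group and one hydrogen and is doubly bonded to N6, and N6 carries another methyl group and O1, with a formal positive charge on N6 and a formal negative charge on O1. And its partner? That is a five-membered dioxolane ring with two ring oxygens, and the carbon between those oxygens bears the cyano group, C3 triple-bonded to N7. What happens to the bonds already there? C4-N6 drops to a single bond, and N7-C3 drops to a double bond. The product ring runs C4, N6, O1, C3, N7 and back to C4, with no formal charge on any atom. C4 is a stereocentre in the product, and C3 bears the dioxolane ring. The zero of every barrier is the separated molecules; the barriers told here are electronic energies, all at B3LYP-D3(BJ)/def2-SVP; nothing was optimised in a solvent model: the gas-phase geometries are kept, and the energy in such a model is computed on them as they are. This step's barrier is 6.4 kcal/mol in the gas phase and 8.9 kcal/mol in a conductor-like polarizable continuum model of toluene: a change of +2.5 kcal/mol. Among the steps counted for the class, 56 in all, the shift of the barrier has +2.2 kcal/mol as its median and +0.9 kcal/mol to +3.3 kcal/mol as the span of eight in ten; this step belongs to those counted and lies within that span. With a further step of the class in view, the barrier in the conductor-like model of toluene is estimated as the one in the gas phase plus 2.2 kcal/mol, the margin being 1.3 kcal/mol (so far does the span reach from its median); the margin tells how well the one medium's barrier can stand in for the other's, nothing on the continuum model's accuracy; at 1.3 kcal/mol the margin is over half of the median's 2.2 kcal/mol: the rule says which way the barrier shifts rather than how far. With this step's own numbers the rule reads 6.4 kcal/mol plus 2.2 kcal/mol, or 8.6 kcal/mol, beside 8.9 kcal/mol computed in the conductor-like model of toluene; the two lie 0.3 kcal/mol apart, inside the margin; the barrier in the gas phase, left as it is, lies 2.5 kcal/mol from the value computed in the conductor-like model of toluene.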